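Student: What happens in `C[Si](C)(C)[C:12]1=[CH:2][CH2:6][CH2:13][CH:3]=[CH:10]1.[CH:1]#[CH:4]>>C[Si](C)(C)[c:12]1[cH:2][cH:6][cH:13][cH:3][cH:10]1.[CH2:1]=[CH2:4]`, and how high is its barrier?

Tutor: Let us name the two molecules. Partner A is `C[Si](C)(C)[C:12]1=[CH:2][CH2:6][CH2:13][CH:3]=[CH:10]1`, which bears C2, C3, C6, H13, H6, C10, C12 and C13, and partner B is `[CH:1]#[CH:4]`, which bears C1 and C4. Orbitals come next, with one convention for all the energies: unless the sentence names something else, read every energy as electronic energy at ωB97M-V/def2-TZVP on geometries from B3LYP-D3(BJ)/def2-SVP in the gas phase and every barrier as measured from the complex of the two partners. For partner A the calculation places the HOMO of partner A at -5.8 eV at B3LYP-D3(BJ)/def2-SVP and the LUMO of partner A at -0.8 eV at B3LYP-D3(BJ)/def2-SVP. Partner B has the HOMO of partner B at -8.0 eV at B3LYP-D3(BJ)/def2-SVP and the LUMO of partner B at 1.0 eV at B3LYP-D3(BJ)/def2-SVP. Which filled orbital lies closer to the other molecule's empty one? The gap from the HOMO of partner B to the LUMO of partner A at B3LYP-D3(BJ)/def2-SVP, 7.1 eV, is larger than the gap from the HOMO of partner A to the LUMO of partner B at B3LYP-D3(BJ)/def2-SVP, 6.8 eV.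

Now look at the drawn structures. Two bonds break, H6-C6 and C13-H13, and two form, H6-C1 and H13-C4. C6 and C13 are neighbours in the six-membered ring of partner A. The trimethylsilyl group stands on C12, joined to neither of them. C1-C4 drops to a double bond, and C6-C13 gains double-bond character.

The step drawn here, read from left to right, is a transfer of two hydrogens from a cyclohexadiene to an alkyne, drawn as one step.

That drawing leaves several questions open. Do the two hydrogens travel as a pair? How far has each bond come at the saddle point? Which partner gives electrons?

Begin with the geometry. At the saddle point, the optimised structure has H6-C1 at 1.51 Å and H13-C4 at 1.52 Å and H6-C6 at 1.26 Å and C13-H13 at 1.25 Å at the transition state. The breaking bonds start from H6-C6 at 1.11 Å at the reactant end of the path and C13-H13 at 1.10 Å. The new bonds finish with H6-C1 at 1.09 Å at the product end of the path and H13-C4 at 1.09 Å.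

To put a figure on progress, we need a definition: by bond order is meant the Wiberg bond order in the IAO basis, by charge the IAO charge, at B3LYP-D3(BJ)/def2-SVP. On average the four forming and breaking bonds stand at 34% of their change in bond order at the transition state, and at the transition state, H6-C1, H13-C4, H6-C6 and C13-H13 are about equally far along. What about the hydrogens as a pair? Along the path H6-C1 and H13-C4 change together, and along the path C13-H13 and H6-C6 change together. Where does this point lie between the two ends? The saddle point is early, and the path has a single stage.

Electrons are the next matter. Partner A has given up 0.11 e of charge at the transition state, and partner B has taken up 0.11 e of charge at the transition state.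

Now you can have your barrier. The climb comes out as a 37.1 kcal/mol barrier at ωB97M-V/def2-TZVP//B3LYP-D3(BJ)/def2-SVP in the gas phase, in electronic energy, above the complex of the two partners. What does it cost to bend each partner into its shape at the saddle point? The electronic distortion energy of partner A at B3LYP-D3(BJ)/def2-SVP in the gas phase, 23.3 kcal/mol, is larger than that of partner B, 13.7 kcal/mol. Between the two bent partners, the calculation finds an electronic interaction energy of -14.2 kcal/mol between the two distorted partners at the transition state at B3LYP-D3(BJ)/def2-SVP in the gas phase.

Where does the step end? Beyond the saddle point lie the silylated benzene ring and ethylene, with a -50.1 kcal/mol reaction energy at ωB97M-V/def2-TZVP//B3LYP-D3(BJ)/def2-SVP in the gas phase, in electronic energy, between the minima at the two ends of the path.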